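Which bonds have to be made and broken in `COC(=O)[CH2:1][C:4](C)(C)[Se@:3](C)=[O:7]>>COC(=O)[CH:1]=[C:4](C)C.C[Se:3][OH:7]`, and what barrier does this step have?

As drawn, from left to right, this step is a selenoxide syn elimination. H1-O7 forms, and H1-C1 and C4-Se3 break. Take the reactant from its ester end. It is a methyl ester whose carbonyl carbon stands on C1. C1 is a methylene carbon: it bears the ester group, H1 and a second hydrogen, and it is joined to C4. C4 has no hydrogen: it bears two methyl groups and is joined to C1 and Se3. Se3 is a stereocentre as drawn; it carries a methyl group and is double-bonded to O7. H1 and O7 therefore start on different atoms, with C1 and Se3 as the two neighbours joined through C4.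

One molecule gives two. C1-C4 rises to a double bond, and the alkene bears the ester group and one hydrogen on C1 and two methyl groups on C4. In the selenium product, Se3 bears a methyl group and a single bond to O7, and O7 bears the former H1.

Both barriers count from the reactant at its lowest located minimum, at B3LYP-D3(BJ)/def2-SVP in the gas phase, with geometries and harmonic frequencies of that level; in this class one molecule passes through the saddle point. At absolute zero the vibrations still hold energy, the zero-point energy; its change up to the saddle point corrects the electronic barrier. In electronic energy the barrier is 10.3 kcal/mol, with zero-point energy 7.2 kcal/mol: this step's correction comes to -3.1 kcal/mol. Four in five of 158 counted steps of the class show a correction from -3.9 kcal/mol to -3.1 kcal/mol, median -3.6 kcal/mol; this step's correction lies at the upper end of that range. The rule to carry over: electronic barrier less 3.6 kcal/mol gives the barrier with zero-point energy, within 0.5 kcal/mol for at least four in five counted steps. What the median correction gives here, 6.7 kcal/mol, misses the computed 7.2 kcal/mol by 0.5 kcal/mol: inside the margin.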